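I start with the drawing: `C[C:10](C)=[CH:8]F.Fc1ccc([C:2](=[O:5])[O:3][OH:9])cc1>>C[C:10]1(C)[C@H:8](F)[O:9]1.Fc1ccc([C:2]([OH:5])=[O:3])cc1`. C10 carries two methyl groups. C8 carries a fluorine and a hydrogen. C10 and C8 share the double bond. In the other molecule, O9 is bonded to H9 and to O3. O3 is bonded to C2. C2 also carries O5 as a carbonyl oxygen, and a benzene ring with a fluorine opposite C2.

Now I read off the changes. O9 moves across to the alkene. C10-O9 forms. C8-O9 forms. C10-C8 drops to a single bond. O9-O3 breaks. O9-H9 breaks. H9-O5 forms. O3-C2 rises to a double bond. C2-O5 drops to a single bond. C10, C8 and O9 end up in one ring.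

As drawn, from left to right, this step is an epoxidation of an alkene by a peracid (the Prilezhaev reaction).

Three questions stay open for me. How high is the barrier of this one saddle point? From which starting point do I count it? What happens to the number when I change the level on the same geometries?

I need an energy now. I fix my convention: what follows is electronic energy at ωB97M-V/def2-TZVP on geometries from B3LYP-D3(BJ)/def2-SVP in the gas phase wherever nothing else is named, with each barrier counted from the separated molecules. For the saddle point the calculation gives a 20.8 kcal/mol barrier in electronic energy above the separated molecules at ωB97M-V/def2-TZVP//B3LYP-D3(BJ)/def2-SVP in the gas phase.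

The second question comes next. The same saddle point also carries a 25.4 kcal/mol barrier in electronic energy above the complex of the two partners at ωB97M-V/def2-TZVP//B3LYP-D3(BJ)/def2-SVP in the gas phase. How far apart do the two zeros lie on the level of the geometries? Counted from the complex of the two partners the barrier in electronic energy at B3LYP-D3(BJ)/def2-SVP in the gas phase is 6.8 kcal/mol higher than counted from the separated molecules. One caution: in a basis of this size each partner borrows the other's basis functions once the two are close, which lowers the complex and the transition state by a few kcal/mol against the separated molecules (basis-set superposition).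

I keep every structure as it stands. Now I change the level alone. With the saddle point and the minima on both sides kept as optimised at B3LYP-D3(BJ)/def2-SVP, the barrier in electronic energy above the separated molecules in the gas phase comes to 9.2 kcal/mol at B3LYP-D3(BJ)/def2-SVP, 22.1 kcal/mol at M06-2X/6-31G(d), 12.7 kcal/mol at PBE0-D3(BJ)/def2-SVP, 18.9 kcal/mol at ωB97X-D/def2-SVP and 20.8 kcal/mol at ωB97M-V/def2-TZVP.

I take the shifts one at a time. From B3LYP-D3(BJ)/def2-SVP to PBE0-D3(BJ)/def2-SVP//B3LYP-D3(BJ)/def2-SVP the barrier, counted from the separated molecules, rises by 3.5 kcal/mol; both barriers are in electronic energy in the gas phase. Then, from B3LYP-D3(BJ)/def2-SVP to ωB97X-D/def2-SVP//B3LYP-D3(BJ)/def2-SVP the barrier, counted from the separated molecules, rises by 9.7 kcal/mol; both barriers are in electronic energy in the gas phase. Then, from B3LYP-D3(BJ)/def2-SVP to M06-2X/6-31G(d)//B3LYP-D3(BJ)/def2-SVP the barrier, counted from the separated molecules, rises by 12.9 kcal/mol; both barriers are in electronic energy in the gas phase.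

Where does the step lead? I find a reaction energy in electronic energy between the minima at the two ends of the path at B3LYP-D3(BJ)/def2-SVP in the gas phase that comes to -62.9 kcal/mol. I get a reaction energy in electronic energy between the minima at the two ends of the path at ωB97M-V/def2-TZVP//B3LYP-D3(BJ)/def2-SVP in the gas phase that comes to -62.9 kcal/mol.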